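As this ring closes, which of its two new bonds carries the motion at the transition state? We start from the board: `N#C[C:9]#[N+:2][O-:5].C/[CH:8]=[N:3]/c1ccccc1>>C[C@H:8]1[O:5][N:2]=[C:9](C#N)[N:3]1c1ccccc1`. The step drawn here, read from left to right, is a 1,3-dipolar cycloaddition of a nitrile oxide to an imine. Partner A is `N#C[C:9]#[N+:2][O-:5]`, which bears N2, O5 and C9, and partner B is `C/[CH:8]=[N:3]/c1ccccc1`, which bears N3 and C8.

Let's read the drawing with care. C9-N3 forms and O5-C8 forms, and the product ring has five atoms: C8, O5, N2, C9 and N3. C9-N2 is drawn triple on the left and double on the right. N3-C8 drops to a single bond. As for the groups, C9 carries the cyano group, N3 carries the phenyl ring, and C8 carries a methyl group and a hydrogen. So we have some open questions on the board. Does N3 reach C9 while O5 is still distant from C8, or do both close in step? Which partner gives up charge? What does it cost to bend each partner into shape?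

We begin with the geometry. The optimised saddle point has C9-N3 at 1.98 Å and O5-C8 at 2.66 Å at the transition state. At the other end, the ring has a C9-N3 distance of 1.39 Å at the product end of the path and an O5-C8 distance of 1.44 Å.

How far has each new bond come? Here we need our definitions: bond orders are Wiberg bond orders in the IAO basis and charges are IAO charges, at B3LYP-D3(BJ)/def2-SVP. C9-N3 has made 31% of its change in bond order at the transition state, and O5-C8 has made 11% of its change in bond order. At the transition state, C9-N3 is further along than O5-C8. The motion across the saddle point has a single imaginary frequency of 428i cm-1. Of the stretching of the two forming bonds in the imaginary mode, C9-N3 makes up 89%. Among the bonds already present, we find C9-N2 with a bond order of 1.95 at the transition state, N3-C8 with a bond order of 1.71 and N2-O5 with a bond order of 1.42. Where on the path are we? The saddle point is early.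

Now the flow of charge between the partners. Partner B has given up 0.21 e of charge at the transition state, and partner A has taken up 0.21 e of charge at the transition state. We can follow this on N3, which has -0.28 e on N3 at the reactant end of the path and then -0.19 e on N3 at the transition state.

Next we turn to the energy of reaching this shape. The setting, unless another is named: electronic energy, ωB97M-V/def2-TZVP//B3LYP-D3(BJ)/def2-SVP, the gas phase, with a barrier measured from the separated molecules. We can split the climb into bending the partners and their contact: the 21.3 kcal/mol of electronic energy to distort partner A, the 1.0 kcal/mol of electronic energy to distort partner B and the electronic interaction energy of -16.4 kcal/mol between them add up to the barrier of 5.9 kcal/mol in electronic energy above the separated molecules at B3LYP-D3(BJ)/def2-SVP in the gas phase.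

How high is the climb in our chosen setting? The step has a barrier of 8.6 kcal/mol at ωB97M-V/def2-TZVP//B3LYP-D3(BJ)/def2-SVP in the gas phase, in electronic energy, above the separated molecules.

And where does the step end? The closed ring comes with a -44.6 kcal/mol reaction energy at ωB97M-V/def2-TZVP//B3LYP-D3(BJ)/def2-SVP in the gas phase, in electronic energy, between the separate, relaxed molecules of the two sides.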